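`COC(=O)[C:7]#[N+:1][S-:3].C/[CH:6]=[N:8]/c1ccccc1`

Two bonds have to be made, C7-C6 and S3-N8, and none has to be broken: `COC(=O)[C:7]#[N+:1][S-:3].C/[CH:6]=[N:8]/c1ccccc1>>COC(=O)[C:7]1=[N:1][S:3][N:8](c2ccccc2)[C@@H:6]1C`. Take nothing from that line on trust; read it atom by atom. In the left-hand partner, C7 carries the ester group and is drawn triple to N1. N1 holds the formal positive charge, and S3, bonded to N1 alone, holds the formal negative charge. In the other partner, C6 carries a methyl group and a hydrogen and is drawn double to N8, and N8 carries the phenyl group. On the right-hand side, C6-N8 drops to a single bond, C7-N1 is drawn double, and S3 is bonded to both N1 and N8. The product holds a five-membered ring and is drawn with no formal charges.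

The step drawn here, read from left to right, is a 1,3-dipolar cycloaddition of a nitrile sulfide to an imine. This way round is one of two ways in which these two partners could add; calculation alone does not settle which way such partners take in an experiment.

Two drawn ends leave the way between them open, and a sceptic wants each claim tested at the atoms. The setting, unless another is named: electronic energy, B3LYP-D3(BJ)/def2-SVP, the gas phase, with a barrier measured from the complex of the two partners. The bond orders are of Wiberg's kind, in the IAO basis and the charges are IAO charges.

Start with distances, taken from nobody on faith: how far is C7 from C6, and S3 from N8, near the start of the stretch where these bonds change? 2% of the way along the stretch of the path in which the bonds change, the electronic energy at B3LYP-D3(BJ)/def2-SVP in the gas phase lies 11.6 kcal/mol above the complex of the two partners; C7-C6 measures 2.52 Å (bond order 0.07), S3-N8 measures 2.95 Å (0.05). The path runs in one stage.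

Where, then, is the transition state? 31% of the stretch of the path in which the bonds change lies before the transition state. And how high does it stand? The calculation gives a 17.9 kcal/mol barrier at B3LYP-D3(BJ)/def2-SVP in the gas phase, in electronic energy, above the complex of the two partners. Beside it stands a 23.0 kcal/mol barrier at ωB97M-V/def2-TZVP//B3LYP-D3(BJ)/def2-SVP in the gas phase, in electronic energy, above the complex of the two partners.

How far have C7-C6 and S3-N8 moved in bond order at that saddle point? At the transition state the two forming bonds stand, on average, at 32% of their change in bond order; under 40% counts as early and over 60% as late, so it is early; the per cent of the stretch measures something else, the place on the way.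

Do C7-C6 and S3-N8 change together, or one after the other? Along the path S3-N8 lags behind C7-C6. At what place does each of them reach the middle of its change? C7-C6 reaches half of its change at 35% of the stretch of the path in which the bonds change, and S3-N8 reaches half of its change at 55% of that stretch.

Hold C7-C6 and S3-N8 to account once more: what do they measure in the closing part of the stretch? 76% of the way along the stretch of the path in which the bonds change, the electronic energy at B3LYP-D3(BJ)/def2-SVP in the gas phase lies 1.2 kcal/mol below the complex of the two partners; C7-C6 measures 1.55 Å (bond order 0.93), S3-N8 measures 2.31 Å (0.62).

At 76% of that stretch the path is not yet at its end: the energy there lies 17.0 kcal/mol above the minimum at the product end of the path. The calculation puts the whole step at a reaction energy of -18.2 kcal/mol at B3LYP-D3(BJ)/def2-SVP in the gas phase, in electronic energy, between the minima at the two ends of the path. This step's reaction energy is better taken from ωB97M-V/def2-TZVP, which on the same geometries gives -30.1 kcal/mol.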